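I start at the reactant end, with the two molecules as drawn. The whole change reads `C[C:9]1=[N+:5]([O-:3])CCC1.C[C:1]([N+](=O)[O-])=[CH2:4]>>C[C@:9]12CCC[N:5]1[O:3][C@:1](C)([N+](=O)[O-])[CH2:4]2`.

As drawn, from left to right, this step is a 1,3-dipolar cycloaddition of a nitrone to an alkene.

I take the left molecule. `C[C:9]1=[N+:5]([O-:3])CCC1` is a ring of five atoms: C9, N5 and three methylene carbons. C9 carries a methyl group and a double bond to N5. N5 carries the formal positive charge. O3, bonded to N5, carries the formal negative charge. So C9, N5 and O3 make a three-atom unit, with C9 and O3 as its two ends.

Now the right molecule. `C[C:1]([N+](=O)[O-])=[CH2:4]` has a double bond between C1 and C4. C4 is a methylene end. C1 carries a methyl group and the nitro group.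

I match the ends. The product as drawn has C9 bonded to C4 and O3 bonded to C1. So two bonds form: C9-C4 and O3-C1. C9-N5 drops to a single bond, and C4-C1 drops to a single bond. C9, N5, O3, C1 and C4 make a new ring of five atoms, fused to the old ring along C9-N5. Both C9 and C1 are drawn as stereocentres in the product. I commit to that map. The path I follow is the exo one.

Two matters stand open: where the transition state lies, and how the two new bonds share out their change.

Time to put numbers on it. The setting, unless another is named: electronic energy, B3LYP-D3(BJ)/def2-SVP, the gas phase, with a barrier measured from the complex of the two partners. Throughout, by bond order is meant the Wiberg bond order in the IAO basis.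

I look at the two gaps, C9 to C4 and O3 to C1. At 1% of the stretch of the path in which the bonds change, the electronic energy at B3LYP-D3(BJ)/def2-SVP in the gas phase is 7.1 kcal/mol above the complex of the two partners, with C9-C4 at 2.68 Å (bond order 0.06), O3-C1 at 2.60 Å (0.05).

Where does the transition state lie? 46% of the stretch of the path in which the bonds change lies before the transition state. In the calculation the saddle point stands at a barrier of 17.7 kcal/mol at B3LYP-D3(BJ)/def2-SVP in the gas phase, in electronic energy, above the complex of the two partners. Beside it I set a barrier of 21.4 kcal/mol at ωB97M-V/def2-TZVP//B3LYP-D3(BJ)/def2-SVP in the gas phase, in electronic energy, above the complex of the two partners.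

How far have the bond changes come there? Judged by how far the bond changes have come, the transition state is early. And which of C9-C4 and O3-C1 has come further at that point? At the transition state, O3-C1 is less advanced than C9-C4.

Do C9-C4 and O3-C1 change together or one after the other? Along the path C9-C4 changes before O3-C1. C9-C4 has made half of its change by 46% of the stretch of the path in which the bonds change, and O3-C1 has made half of its change by 65% of that stretch. The path has a single stage.

Back to the two new bonds, C9-C4 and O3-C1. At 99% of the stretch of the path in which the bonds change, the electronic energy at B3LYP-D3(BJ)/def2-SVP in the gas phase is 9.9 kcal/mol below the complex of the two partners, with C9-C4 at 1.57 Å (bond order 0.95), O3-C1 at 1.44 Å (0.94).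

From the point at 99% of that stretch the energy has 6.1 kcal/mol yet to fall to the minimum at the product end of the path. The calculation gives a reaction energy of -16.0 kcal/mol at B3LYP-D3(BJ)/def2-SVP in the gas phase, in electronic energy, between the minima at the two ends of the path.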